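`[H]/N=[C:4](N)/[N+:8](=[CH:6]/C)[CH-:9]C`

C9-C4 has to be made and C4-N8 has to be broken, and you can read both off the reaction as drawn: `[H]/N=[C:4](N)/[N+:8](=[CH:6]/C)[CH-:9]C>>[H]/N=[C:4](\N)[CH:9](C)/[N:8]=[CH:6]\C`. The steps classed with this one are steps that start from one molecule, taken from a public data set and computed anew; they share one pattern of bonds with it: a carbon-carbon bond forms and a carbon-nitrogen bond breaks. Membership goes by the changing bonds and by which of them share an atom, not by what else the molecule bears; the largest member has 10 non-hydrogen atoms.

What are you looking at on the left? One open-chain molecule with two formal charges, plus on N8 and minus on C9. N8 holds three atoms: C4 by a single bond, C6 by a double bond and C9 by a single bond. And what sits on C4? Besides N8, you find an amino group and a doubly bonded nitrogen that carries one hydrogen. C6 bears one hydrogen and a methyl group, and so does C9.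

Now the right-hand side: what has happened to C4? It has moved from N8 to the neighbouring C9, so C9-C4 is the new bond and C4-N8 is lost. The product carries no formal charges. C9 now bears C4, N8, a methyl group and one hydrogen, and N8 has two neighbours left, C9 and C6.

Counted from the minimum at the reactant end of the path: electronic energies, gas phase, geometries from B3LYP-D3(BJ)/def2-SVP throughout. The barrier of this step: 32.1 kcal/mol at B3LYP-D3(BJ)/def2-SVP; 28.7 kcal/mol at ωB97M-V/def2-TZVP; the move, -3.4 kcal/mol. Eight of ten of the 155 steps of its class computed alike show a move between -5.1 kcal/mol and +6.3 kcal/mol, with a median of +0.3 kcal/mol: this step lies inside that span. A small median move, +0.3 kcal/mol: the allowance is what to mind; the barrier at ωB97M-V/def2-TZVP of a next step computed alike is estimated by its barrier at B3LYP-D3(BJ)/def2-SVP with the class's median added, give or take 6.0 kcal/mol: of the steps counted, eight of ten or more bear that out. With nothing added this step's barrier at B3LYP-D3(BJ)/def2-SVP lies 3.4 kcal/mol from the one at ωB97M-V/def2-TZVP; the class's median brings it to 32.4 kcal/mol, which is 3.7 kcal/mol off: within the allowance; on this step the median added makes the miss larger, not smaller. The 155 steps counted include this step.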